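`Fc1cccc([C:6]#[N+:5][O-:1])c1.C[C:4](F)=[CH2:2]`

Student: When this nitrile oxide meets the fluoroalkene, what happens along the path, and where is the top of the hill?

Begin with the bonds. Two new bonds have to be made: C6-C4 forms and O1-C2 forms. Nothing is broken outright. The whole change, with the reacting atoms labelled, is `Fc1cccc([C:6]#[N+:5][O-:1])c1.C[C:4](F)=[CH2:2]>>C[C@@:4]1(F)[C:6](c2cccc(F)c2)=[N:5][O:1][CH2:2]1`.

Now read the two molecules. In `Fc1cccc([C:6]#[N+:5][O-:1])c1` the atoms O1, N5 and C6 stand in a row: O1 carries the formal negative charge, N5 the formal positive one, and C6 is attached to the fluorinated phenyl ring. In `C[C:4](F)=[CH2:2]` the double bond joins C4 and C2. C4 bears a methyl group and a fluorine atom, while C2 is a plain methylene end. In the product `C[C@@:4]1(F)[C:6](c2cccc(F)c2)=[N:5][O:1][CH2:2]1` C6 is joined to the substituted carbon C4, and O1 to the methylene carbon C2, so a five-membered ring closes. The drawn structures also tell what the old bonds do. C6-N5 drops to a double bond. C4-C2 drops to a single bond. The five reacting atoms form a ring of five atoms at the transition state.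

That leaves several questions open. How many stages does the path have? Where on it does the transition state lie? How high is the barrier? And how do the two new bonds stand at either end of the stretch in which the bonds change?

Two conventions are needed for the answers. On energies, what follows is electronic energy at B3LYP-D3(BJ)/def2-SVP in the gas phase wherever nothing else is named, with each barrier counted from the complex of the two partners. On the bonds, by bond order is meant the Wiberg bond order in the IAO basis, by charge the IAO charge.

As for the outline of the path, the path runs in one stage.

Let us walk it from the reactant end. What there is to look at near the start is the pair of gaps, from C6 to C4 and from O1 to C2, and the energy that goes with them. In the calculation, 5% into the stretch of the path in which the bonds change, the electronic energy at B3LYP-D3(BJ)/def2-SVP in the gas phase stands at 14.2 kcal/mol above the complex of the two partners; C6-C4 is 2.52 Å long (bond order 0.06), O1-C2 is 2.49 Å long (0.06).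

Next comes the question of the top. By the computed path, the transition state lies at 35% of the stretch of the path in which the bonds change. In addition, judged by how far the bond changes have come, the transition state is early. The height of that point comes out as a barrier of 21.4 kcal/mol in electronic energy above the complex of the two partners at B3LYP-D3(BJ)/def2-SVP in the gas phase. A second energy taken on the same geometry gives a barrier of 24.3 kcal/mol in electronic energy above the complex of the two partners at ωB97M-V/def2-TZVP//B3LYP-D3(BJ)/def2-SVP in the gas phase.

You may also ask at which point each new bond reaches the middle of its change. For the carbon-carbon bond, C6-C4 is half changed at 47% of the stretch of the path in which the bonds change. For the carbon-oxygen bond, O1-C2 is half changed at 52% of that stretch.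

What remains is the product end. Look again at the same two distances and their bond orders, now inside the closed ring, and at the energy relative to where we started. At that end of the optimised path, 100% into the stretch of the path in which the bonds change, the electronic energy at B3LYP-D3(BJ)/def2-SVP in the gas phase stands at 23.8 kcal/mol below the complex of the two partners; C6-C4 is 1.60 Å long (bond order 0.93), O1-C2 is 1.59 Å long (0.87).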